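I start with the bonds in `c1ccc([N+:5](=[CH2:1])[O-:4])cc1.CN(C)C(=O)[C:9]#[CH:3]>>CN(C)C(=O)[C:9]1=[CH:3][O:4][N:5](c2ccccc2)[CH2:1]1`. C1-C9 forms and O4-C3 forms. That is two new bonds, and nothing is drawn as breaking outright. C1-N5 drops to a single bond. C9-C3 is drawn triple on the left and double on the right. The step drawn here, read from left to right, is a 1,3-dipolar cycloaddition of a nitrone to an alkyne.

Now I read the atoms. C1 is the methylene end of the nitrone. O4 is its oxygen, and N5 between them carries the phenyl group. On the left N5 has a formal plus and O4 a formal minus. On the right both are neutral. C3 is the alkyne carbon with the hydrogen, and C9 carries the dimethylamide group. So the methylene end meets the amide-bearing carbon, and the oxygen meets the terminal carbon. The product ring holds C9, C3, O4, N5 and C1, which makes five atoms. The phenyl group stays on N5 and the dimethylamide group stays on C9.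

At the saddle point the reacting atoms form a ring of five atoms. That saddle point and the minima on both sides were optimised at B3LYP-D3(BJ)/def2-SVP in gas phase. Every other level I use is a single point on those geometries.

My questions are plain. How high is the barrier? How much energy does the whole step release? What does each other level give for these two numbers?

Unless the sentence names something else, read every energy as electronic energy at B3LYP-D3(BJ)/def2-SVP in the gas phase and every barrier as measured from the separated molecules. The step has a barrier of 0.7 kcal/mol above the separated molecules, in electronic energy at B3LYP-D3(BJ)/def2-SVP in the gas phase. The whole reaction has a reaction energy that comes to -57.6 kcal/mol between the separate, relaxed molecules of the two sides, in electronic energy at B3LYP-D3(BJ)/def2-SVP in the gas phase.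

The two partners also form a complex on the way in, so I need a second starting point. The step has a barrier of 11.9 kcal/mol above the complex of the two partners, in electronic energy at B3LYP-D3(BJ)/def2-SVP in the gas phase. Counted from the complex of the two partners the barrier in electronic energy at B3LYP-D3(BJ)/def2-SVP in the gas phase is 11.2 kcal/mol higher than counted from the separated molecules. The depth of the complex is no sharp number here: in a double-zeta basis close partners borrow each other's basis functions, and that lowers both the complex and the transition state by a few kcal/mol against the separated molecules.

I keep the geometries. Next I change the basis set and take B3LYP-D3(BJ)/def2-TZVP. What does the barrier come to now?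

The saddle point stands at a barrier of 4.8 kcal/mol above the separated molecules, in electronic energy at B3LYP-D3(BJ)/def2-TZVP//B3LYP-D3(BJ)/def2-SVP in the gas phase. The overall step has a reaction energy that comes to -48.9 kcal/mol between the separate, relaxed molecules of the two sides, in electronic energy at B3LYP-D3(BJ)/def2-TZVP//B3LYP-D3(BJ)/def2-SVP in the gas phase. From B3LYP-D3(BJ)/def2-SVP to B3LYP-D3(BJ)/def2-TZVP//B3LYP-D3(BJ)/def2-SVP the barrier, counted from the separated molecules, rises by 4.1 kcal/mol; both barriers are in electronic energy in the gas phase.

One level remains, and it brings another functional and another basis set: M06-2X/6-311+G(d,p). What does it give on these geometries?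

The step has a barrier of 4.8 kcal/mol above the separated molecules, in electronic energy at M06-2X/6-311+G(d,p)//B3LYP-D3(BJ)/def2-SVP in the gas phase. The overall step comes out with a reaction energy that comes to -55.2 kcal/mol between the separate, relaxed molecules of the two sides, in electronic energy at M06-2X/6-311+G(d,p)//B3LYP-D3(BJ)/def2-SVP in the gas phase. From B3LYP-D3(BJ)/def2-SVP to M06-2X/6-311+G(d,p)//B3LYP-D3(BJ)/def2-SVP the barrier, counted from the separated molecules, rises by 4.1 kcal/mol; both barriers are in electronic energy in the gas phase.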